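Notes to self on a four-centre exchange, forecast against calculation. The forecaster could see the two reactants, `C=[CH:6]C` and `[H]/N=[C:9](\C)[O:2]C`, the two products, `C[OH:2]` and `[H]/N=[C:9](\C)[C:6](=C)C`, and the list of bonds that change. It saw no geometry and no energy of the saddle point. From the drawn structures alone: C6 is the middle carbon of the alkene and carries H6 and a methyl group. C9 is the imine carbon and carries a methyl group and the methoxy oxygen O2. C9-C6 forms and O2-H6 forms. C6-H6 breaks and C9-O2 breaks. The four reacting atoms make a ring of four atoms at the transition state, and two neutral molecules stand on either side of the equation.

Now the forecaster's reasoning, kept short. The forecaster reasoned that a four-membered exchange between two closed-shell neutral molecules would be electronically unfavourable, with nothing at hand to stabilise charge. It thought the vinylic bond to hydrogen would be strong and hard to give up. In the forecaster's view the imine carbon would be only a middling electrophile, because the lone pairs of nitrogen and oxygen should feed into it; this is right for the oxygen but mistaken for the nitrogen, whose lone pair lies in the plane of the imine, outside its π system. The forecaster concluded that the barrier should be very high. The forecaster expected little thermodynamic bias, because a carbon-oxygen and a carbon-hydrogen bond would be traded for a carbon-carbon and an oxygen-hydrogen bond. It reasoned that the transition state should therefore be central. On geometry, the forecaster argued that C9-O2 would have to be strongly stretched so that O2 could reach H6. It also expected C9-C6 to be rather advanced inside the tight ring, with a length that should stand close to the product's.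

The RGD1 data set reports no path followed from this saddle point at a DFT level; it assigned the saddle point to this reaction with a trained classifier. The saddle point and the energies are the set's: electronic energies at B3LYP-D3/TZVP in the gas phase, each side as the set optimised it, each molecule on its own. Ours, at B3LYP-D3(BJ)/def2-SVP on the set's geometries, are the bond orders (Wiberg, IAO basis) and the IAO charges.

Geometry comes before energy in these notes. For the new carbon-carbon contact the optimised saddle point has a C9-C6 distance of 2.04 Å at the transition state. The forecast of 1.75 Å for C9-C6 is 0.29 Å shorter than the calculated value. The leaving-group bond comes next, and here the structure shows a C9-O2 distance of 1.81 Å. On this second length, the forecast of 1.95 Å for C9-O2 is 0.14 Å longer than the calculated value and counts as a hit. The hydrogen sits between its two partners, with a C6-H6 distance of 1.38 Å and an O2-H6 distance of 1.22 Å.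

The bond orders describe the same picture. For the two forming bonds, the bond order of C9-C6 at the transition state, 0.40, and that of O2-H6, 0.40, are about the same. For the two breaking bonds, the bond order of C6-H6 at the transition state, 0.39, is smaller than that of C9-O2, 0.48. Expressed as shares of each bond's change: C9-C6 stands at 38% of its change in bond order at the transition state, and C9-O2 stands at 55% of its change in bond order. Comparing these two, at the transition state, C9-C6 is less advanced than C9-O2. Over the whole ring, the four forming and breaking bonds have made 49% of their change in bond order on average at the transition state. As to where the saddle point sits, the blind forecast that the transition state would be central holds: this is a central transition state.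

Energies go at the end. The two sides of the equation differ by a reaction energy of 2.9 kcal/mol. For the back reaction the calculation gives a 77.1 kcal/mol reverse barrier above the separate products. In the forward direction the computed result is a barrier above the separate reactants that comes to 79.9 kcal/mol. Concerning that height, the blind forecast of 82.0 kcal/mol for the barrier lies 2.1 kcal/mol over the calculated value.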